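The bonds to make in `c1coc([C:9](COC/[CH:2]=[CH:4]/[CH:7]=[CH2:3])=[CH2:6])n1>>c1coc([C@@:9]23COC[C@H:2]2[CH:4]=[CH:7][CH2:3][CH2:6]3)n1` are C3-C6 and C2-C9. C3 is the methylene end of the diene chain, and C6 is the methylene end of the alkene that carries the oxazole ring on C9. Nothing breaks outright: C3-C7, C4-C2 and C6-C9 each drop to a single bond, and C7-C4 rises to a double bond. The chain from C9 through the ether oxygen to C2 is already in place, so closing both new bonds gives a six-membered carbocycle fused to a five-membered ring that holds the oxygen.

As drawn, from left to right, this step is an intramolecular Diels-Alder reaction.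

On which structures do the energies rest? The saddle point and the minima on both sides were optimised at B3LYP-D3(BJ)/def2-SVP in the gas phase, and at that saddle point the ring fusion is trans. Every other level named below is a single point on these structures.

What does each of those levels do to the barrier of this step, and what barrier does each one give? What follows is electronic energy at B3LYP-D3(BJ)/def2-SVP in the gas phase wherever nothing else is named, with each barrier counted from the reactant at its lowest located minimum.

Begin with the name closest to the geometry's own level. Set against B3LYP-D3(BJ)/def2-SVP, B3LYP/6-31G(d)//B3LYP-D3(BJ)/def2-SVP raises the barrier, counted from the reactant at its lowest located minimum, by 8.5 kcal/mol, both in electronic energy in the gas phase.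

Next comes a pair of levels that differ in basis set alone. Set against B3LYP-D3(BJ)/def2-SVP, M06-2X/6-311+G(d,p)//B3LYP-D3(BJ)/def2-SVP raises the barrier, counted from the reactant at its lowest located minimum, by 3.1 kcal/mol, both in electronic energy in the gas phase. For the partner in that pair, set against B3LYP-D3(BJ)/def2-SVP, M06-2X/6-31G(d)//B3LYP-D3(BJ)/def2-SVP raises the barrier, counted from the reactant at its lowest located minimum, by 2.2 kcal/mol, both in electronic energy in the gas phase.

Two levels remain. Set against B3LYP-D3(BJ)/def2-SVP, ωB97M-V/def2-TZVP//B3LYP-D3(BJ)/def2-SVP raises the barrier, counted from the reactant at its lowest located minimum, by 4.3 kcal/mol, both in electronic energy in the gas phase. For the last of them, set against B3LYP-D3(BJ)/def2-SVP, ωB97X-D/6-311+G(d,p)//B3LYP-D3(BJ)/def2-SVP raises the barrier, counted from the reactant at its lowest located minimum, by 5.0 kcal/mol, both in electronic energy in the gas phase.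

That settles the shifts, and the barriers themselves come in the same order. Keeping the structures of the saddle point and of the minima on both sides as B3LYP-D3(BJ)/def2-SVP gave them, the barrier in electronic energy above the reactant at its lowest located minimum in the gas phase is 21.9 kcal/mol at B3LYP-D3(BJ)/def2-SVP, 30.5 kcal/mol at B3LYP/6-31G(d), 25.0 kcal/mol at M06-2X/6-311+G(d,p), 24.1 kcal/mol at M06-2X/6-31G(d), 26.3 kcal/mol at ωB97M-V/def2-TZVP and 27.0 kcal/mol at ωB97X-D/6-311+G(d,p).

What about the two ends of the step, the open chain and the fused rings? The step comes with a reaction energy of -26.1 kcal/mol in electronic energy between the separate, relaxed molecules of the two sides at B3LYP-D3(BJ)/def2-SVP in the gas phase, then a reaction energy of -19.3 kcal/mol in electronic energy between the separate, relaxed molecules of the two sides at B3LYP/6-31G(d)//B3LYP-D3(BJ)/def2-SVP in the gas phase. Next stand a reaction energy of -29.5 kcal/mol in electronic energy between the separate, relaxed molecules of the two sides at M06-2X/6-311+G(d,p)//B3LYP-D3(BJ)/def2-SVP in the gas phase and a reaction energy of -32.8 kcal/mol in electronic energy between the separate, relaxed molecules of the two sides at M06-2X/6-31G(d)//B3LYP-D3(BJ)/def2-SVP in the gas phase. The last pair is a reaction energy of -31.6 kcal/mol in electronic energy between the separate, relaxed molecules of the two sides at ωB97M-V/def2-TZVP//B3LYP-D3(BJ)/def2-SVP in the gas phase and a reaction energy of -31.3 kcal/mol in electronic energy between the separate, relaxed molecules of the two sides at ωB97X-D/6-311+G(d,p)//B3LYP-D3(BJ)/def2-SVP in the gas phase.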